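The reaction as drawn is `C[N-:1][N+:9]#[C:3]c1cccc(C#N)c1.C1C[C:5](=[O:8])C1>>C[N:1]1[N:9]=[C:3](c2cccc(C#N)c2)[O:8][C:5]12CCC2`. On the left, N1 carries a methyl group and a formal negative charge, N9 carries a formal positive charge, and C3 bears a phenyl ring with a cyano group in the meta position. The second reactant is a ring of four carbon atoms with a carbonyl group. C5 is the carbonyl carbon of that ring and O8 its oxygen. As drawn, from left to right, this step is a 1,3-dipolar cycloaddition of a nitrile imine to a carbonyl group. Two bonds form, C3-O8 and N1-C5, and N1, N9, C3, O8 and C5 end up in a ring of five atoms. O8-C5 drops to a single bond, and C3-N9, drawn triple on the left, stands double on the right. C5 then belongs to both the new ring and the ring of the ketone.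

A saddle point separates these two ends. How high is it? And does its height remain one number when the kind of energy or the method changes? The level is ωB97M-V/def2-TZVP//B3LYP-D3(BJ)/def2-SVP in the gas phase, the energies are given in electronic energy and a barrier is counted from the complex of the two partners, unless something else is named. The calculation assigns the saddle point a barrier that comes to 13.1 kcal/mol in electronic energy above the complex of the two partners at ωB97M-V/def2-TZVP//B3LYP-D3(BJ)/def2-SVP in the gas phase.

The kind of energy is the next question. Zero-point energy is the vibrational energy that a molecule keeps even in its lowest vibrational state. With this term the saddle point carries a barrier that comes to 13.0 kcal/mol in electronic energy with zero-point energy above the complex of the two partners at ωB97M-V/def2-TZVP//B3LYP-D3(BJ)/def2-SVP in the gas phase. Going from electronic energy to electronic energy with zero-point energy at B3LYP-D3(BJ)/def2-SVP in the gas phase moves the barrier, counted from the complex of the two partners, by 0.1 kcal/mol: the two values count as about the same. Enthalpy is the next kind on the ladder. Here the same saddle point carries a barrier that comes to 12.1 kcal/mol in enthalpy above the complex of the two partners at ωB97M-V/def2-TZVP//B3LYP-D3(BJ)/def2-SVP in the gas phase. Going from electronic energy to enthalpy at B3LYP-D3(BJ)/def2-SVP in the gas phase moves the barrier, counted from the complex of the two partners, by 1.0 kcal/mol: the two values count as about the same.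

The harmonic treatment yields a barrier that comes to 14.5 kcal/mol in free energy (harmonic, 1 atm) above the complex of the two partners at ωB97M-V/def2-TZVP//B3LYP-D3(BJ)/def2-SVP in the gas phase. Going from electronic energy to free energy (harmonic, 1 atm) at B3LYP-D3(BJ)/def2-SVP in the gas phase raises the barrier, counted from the complex of the two partners, by 1.4 kcal/mol. What of the low modes? Their treatment after Grimme yields a barrier that comes to 14.2 kcal/mol in free energy (low modes after Grimme, 1 atm) above the complex of the two partners at ωB97M-V/def2-TZVP//B3LYP-D3(BJ)/def2-SVP in the gas phase. Going from electronic energy to free energy (low modes after Grimme, 1 atm) at B3LYP-D3(BJ)/def2-SVP in the gas phase raises the barrier, counted from the complex of the two partners, by 1.1 kcal/mol.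

The standard state remains open. The harmonic treatment, with the other standard state, yields a barrier that comes to 14.5 kcal/mol in free energy (harmonic, 1 M) above the complex of the two partners at ωB97M-V/def2-TZVP//B3LYP-D3(BJ)/def2-SVP in the gas phase. The treatment after Grimme, with that same standard state, yields a barrier that comes to 14.2 kcal/mol in free energy (low modes after Grimme, 1 M) above the complex of the two partners at ωB97M-V/def2-TZVP//B3LYP-D3(BJ)/def2-SVP in the gas phase.

The other variable here is the method. What does each level give for this one saddle point? Keeping the structures of the saddle point and of the minima on both sides as B3LYP-D3(BJ)/def2-SVP gave them, the barrier in electronic energy above the complex of the two partners in the gas phase is 12.7 kcal/mol at B3LYP-D3(BJ)/def2-SVP, 14.3 kcal/mol at M06-2X/6-311+G(d,p), 11.5 kcal/mol at PBE0-D3(BJ)/def2-SVP and 13.1 kcal/mol at ωB97M-V/def2-TZVP. Against the level that produced the geometries, going from B3LYP-D3(BJ)/def2-SVP to M06-2X/6-311+G(d,p)//B3LYP-D3(BJ)/def2-SVP, in electronic energy in the gas phase, raises the barrier, counted from the complex of the two partners, by 1.6 kcal/mol. In the same comparison, going from B3LYP-D3(BJ)/def2-SVP to PBE0-D3(BJ)/def2-SVP//B3LYP-D3(BJ)/def2-SVP, in electronic energy in the gas phase, lowers the barrier, counted from the complex of the two partners, by 1.2 kcal/mol.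

There remains the end of the step, the ring with C5 at its junction. The path shows a reaction energy that comes to -41.9 kcal/mol in electronic energy between the minima at the two ends of the path at B3LYP-D3(BJ)/def2-SVP in the gas phase. It also shows a reaction energy that comes to -49.9 kcal/mol in electronic energy between the minima at the two ends of the path at ωB97M-V/def2-TZVP//B3LYP-D3(BJ)/def2-SVP in the gas phase.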